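In the step `CN(C)C(=O)[C@@:8](C)([O:6][C:5](C)=[O:3])[CH3:2]>>C[C:5]([OH:3])=[O:6].CN(C)C(=O)[C:8](C)=[CH2:2]`, start with C8, which carries no hydrogen: it bears two methyl groups, the carbonyl carbon of the dimethylamide group, and the ester oxygen O6. One of those methyl groups is the labelled C2, and H2 is one of its three hydrogens. The step drawn here, read from left to right, is an ester pyrolysis (syn elimination of an acid from a carboxylic or carbonic ester).

The reactant `C[C:5](=[O:3])[O:6][C:8](C)([CH3:2])C(=O)N(C)C` is an acetate ester. O6 links C8 to the acyl carbon C5, and C5 bears a methyl group and a double bond to O3. The amide end of the molecule has a nitrogen with two methyl groups on it, and no bond there is on the list of changes. The hydrogen on C2 and the carbonyl oxygen O3 are the pair that meet in this step. H2-O3 forms and H2-C2 breaks. C8-O6 also breaks, so the acetate part comes away from the carbon skeleton. That makes one bond formed and two broken. At the saddle point the reacting atoms form a ring of six atoms, running C2, H2, O3, C5, O6, C8. C5-O3 drops to a single bond, and O6-C5 rises to a double bond. C2-C8 rises to a double bond. One molecule gives two. The acid `C[C:5](=[O:6])[OH:3]` now has the former H2 on O3, and O6 is its carbonyl oxygen. The alkene `[CH2:2]=[C:8](C)C(=O)N(C)C` has C2 as a methylene end, and C8 bears the remaining methyl group and the amide carbonyl.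

The geometries come from B3LYP-D3(BJ)/def2-SVP; the barriers, electronic energies in the gas phase, count from the reactant at its lowest located minimum. 40.5 kcal/mol at B3LYP/def2-SVP, 40.8 kcal/mol at B3LYP-D3(BJ)/def2-SVP: this step's barrier moves by +0.3 kcal/mol between the two. That move has a median of -0.2 kcal/mol in its class (151 steps computed alike) and runs from -1.1 kcal/mol to +0.7 kcal/mol in eight of ten: this step lies inside that span. The class's median move, -0.2 kcal/mol, is small: what counts on a next step of this class computed alike is the allowance: the barrier at B3LYP/def2-SVP with the median added came within 0.9 kcal/mol of the barrier at B3LYP-D3(BJ)/def2-SVP in eight of ten or more of these steps. For this step the sum is 40.3 kcal/mol and the barrier at B3LYP-D3(BJ)/def2-SVP 40.8 kcal/mol: 0.5 kcal/mol apart, within the allowance; without the median added the miss is 0.3 kcal/mol; this step is one of the 151 steps counted.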